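Notes to self on the diazo ester plus chloroalkyne ring closure. What the forecaster could see: the two drawn reactants, the drawn product, the list of bonds that change, and the method and medium that the answer would be judged at. What it had no access to: any energy, any length, any bond order from the calculation.

The structures first. The whole step is `CC(C)(C)OC(=O)[CH:1]=[N+:6]=[N-:4].Cl[C:5]#[CH:8]>>CC(C)(C)OC(=O)[C@H:1]1[N:6]=[N:4][C:5](Cl)=[CH:8]1`. To fix the names, partner A is `CC(C)(C)OC(=O)[CH:1]=[N+:6]=[N-:4]`, which bears C1, N4 and N6, and partner B is `[CH:8]#[C:5]Cl`, which bears C5 and C8. C1 carries the ester group and one hydrogen, N6 sits in the middle of the diazo unit, and N4 is the terminal nitrogen. On the alkyne, C5 carries the chlorine and C8 carries the hydrogen. Two bonds form: C1-C8 is a new bond, and N4-C5 is a new bond. That closes a ring of C1, N6, N4, C5 and C8. The product is `CC(C)(C)OC(=O)[C@@H:1]1[CH:8]=[C:5](Cl)[N:4]=[N:6]1`, with a stereocentre at C1.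

Now the forecast, in short. The forecaster reasoned that the ester group pulls electron density out of the dipole and pushes both of its frontier orbitals down. It thought that the chlorine does the same for the alkyne and polarises it as well, though it was probably mistaken about the alkyne's HOMO, which the chlorine's lone pairs raise. The forecaster pictured the carbon end of the dipole, C1, as the nucleophilic terminus that attacks C8, so C1-C8 was expected to be the shorter of the two contacts at the saddle point. N4-C5 should stay longer in the forecaster's view, because it thought the terminal nitrogen the weaker nucleophile and C5 shielded by its chlorine. The forecaster argued that strong sigma bonds replace pi bonds, so the step should release energy. From that it expected a transition state that comes early, with both new bonds still long. For the barrier, the forecaster reasoned that counting from the complex would take away part of the cost of bringing two molecules together. It judged that the pairing of this dipole with this alkyne should leave an electronic barrier of middling height, and it guessed the free energy barrier from there.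

On to what the calculation has. The path has a single stage. The reacting atoms make a ring of five atoms at the saddle point, with the ester carbonyl group s-trans to the reacting C1-N6 double bond, and the optimised structure has a single imaginary frequency of 500i cm-1. The carbon-carbon contact comes out as C1-C8 measuring 2.23 Å at the transition state. For this contact, the forecast of 2.20 Å for C1-C8 is 0.03 Å shorter than the calculated value and counts as a hit. The nitrogen-carbon contact shows up as N4-C5 measuring 2.30 Å. The forecast of 2.50 Å for N4-C5 is 0.20 Å longer than the calculated value. For reference, the ring once closed has C1-C8 measuring 1.49 Å at the product end of the path and N4-C5 measuring 1.43 Å.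

How far have the bonds come at that point? A word on definitions: the bond orders are of Wiberg's kind, in the IAO basis and the charges are IAO charges, at B3LYP-D3(BJ)/def2-SVP. The two new contacts carry a bond order of 0.30 for C1-C8 at the transition state and a bond order of 0.25 for N4-C5. In terms of progress, on average the two forming bonds stand at 27% of their change in bond order. Where the saddle point sits on the path: the blind forecast that the transition state would be early holds: the transition state is early.

Energies come at the end of these notes. The convention: barriers are counted from the complex of the two partners; unless something else is named they are given in free energy (low modes after Grimme, 1 atm), in the gas phase, at ωB97M-V/def2-TZVP//B3LYP-D3(BJ)/def2-SVP. Across the whole step the calculation finds a reaction energy of -44.2 kcal/mol in free energy (low modes after Grimme, 1 atm) between the minima at the two ends of the path at ωB97M-V/def2-TZVP//B3LYP-D3(BJ)/def2-SVP in the gas phase. The climb to the saddle point is a barrier in free energy (low modes after Grimme, 1 atm) above the complex of the two partners at ωB97M-V/def2-TZVP//B3LYP-D3(BJ)/def2-SVP in the gas phase that comes to 23.8 kcal/mol. As to the height, the blind forecast of 24.0 kcal/mol for the barrier in free energy (low modes after Grimme, 1 atm) above the complex of the two partners at ωB97M-V/def2-TZVP//B3LYP-D3(BJ)/def2-SVP in the gas phase lies 0.2 kcal/mol over the calculated value and counts as a hit.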